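How close can a forecast made from the structures alone come to the barrier and the transition state of this step?

Let us begin with what the forecaster had in front of it. It saw the two structures, the bonds that change, the level of theory, the medium and the questions asked, and it saw no number from the calculation. Here is the step as drawn: `C[C:3](C)([C:6]#[CH:8])[O:2][CH:5]=[CH2:9]>>C[C:3](C)=[C:6]=[CH:8][CH2:9][CH:5]=[O:2]`. As drawn, from left to right, this step is a propargyl Claisen-type [3,3]-sigmatropic rearrangement to an allene.

Read the left side slowly. O2 links C3 to C5. C3 carries two methyl groups and the alkyne C6-C8, whose end C8 bears a hydrogen, and C5 is doubly bonded to C9. Going to the right side, C9-C8 forms and O2-C3 breaks. C5-O2 rises to a double bond, C9-C5 drops to a single bond, C6-C8 drops to a double bond, and C3-C6 rises to a double bond. The product is an aldehyde at C5 with an allene running through C3, C6 and C8. All of that was open to the forecaster. What it had to supply was the distances of the two changing bonds at the transition state, the position of that transition state, and the height of the barrier.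

The forecaster reasoned that the two methyl groups on C3 would stabilise partial positive character there as O2-C3 stretched. It expected O2-C3 to be stretched further than C9-C8 would be shortened. The forecaster thought the alkyne end C8 less nucleophilic than an alkene end and expected the formation of C9-C8 to lag. The forecaster expected a strongly exergonic step, but it reasoned that the transition state should be central between reactant and product. On the barrier, the forecaster argued that the tertiary centre should lower the cost of carbon-oxygen cleavage while the alkyne should raise it slightly.

Keep those expectations in mind, and we will go through the calculation one item at a time. Along the path the bonds change in one stage. The saddle point carries a single imaginary frequency of 451i cm-1. C9-C8 makes up 51% of the stretching of the two forming and breaking bonds in the imaginary mode, and O2-C3 makes up 49% of the stretching of the two forming and breaking bonds in the imaginary mode.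

Now the distances. Take O2-C3, the bond that breaks: the path opens with an O2-C3 distance of 1.44 Å at the reactant end of the path and reaches an O2-C3 distance of 1.86 Å at the transition state. The forecast of 1.95 Å for O2-C3 proved 0.09 Å too long, which counts as a hit. For the new bond, the path closes on a C9-C8 distance of 1.51 Å at the product end of the path and passes through a C9-C8 distance of 2.32 Å at the transition state. The forecast of 2.30 Å for C9-C8 proved 0.02 Å too short, which counts as a hit.

The next measure needs a note on terms: charges are IAO charges and bond orders are Wiberg bond orders in the IAO basis, at B3LYP-D3(BJ)/def2-SVP. For the two bonds on which the step turns, the calculation has a bond order of 0.27 for C9-C8 at the transition state and a bond order of 0.46 for O2-C3. Around the oxygen side of the ring stand a bond order of 1.34 for C5-O2 and a bond order of 1.56 for C9-C5. On the alkyne side stand a bond order of 1.28 for C3-C6 and a bond order of 2.52 for C6-C8. Those values translate into progress: C9-C8 has made 27% of its change in bond order, and O2-C3 has made 50% of its change in bond order. On average the two forming and breaking bonds stand at 38% of their change in bond order, with a synchronicity of 0.70 at the transition state. The blind forecast that the transition state would be central does not hold: this is an early transition state.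

Charges come next, read at the same two places for each atom. O2 has -0.34 e on O2 at the reactant end of the path and -0.43 e on O2 at the transition state. C3 has 0.23 e on C3 at the reactant end of the path and 0.19 e on C3 at the transition state. At the two carbons joined by the new bond, C9 has -0.36 e on C9 at the reactant end of the path and -0.32 e on C9 at the transition state, and C8 has -0.22 e on C8 at the reactant end of the path and -0.17 e on C8 at the transition state.

That leaves the energies, and one convention covers them: unless something else is named, an energy here is a free energy (low modes after Grimme, 1 M) at ωB97M-V/def2-TZVP on geometries from B3LYP-D3(BJ)/def2-SVP in the gas phase and a barrier is counted from the minimum at the reactant end of the path. For the step as a whole, the computed result is a reaction energy of -21.3 kcal/mol in free energy (low modes after Grimme, 1 M) between the minima at the two ends of the path at ωB97M-V/def2-TZVP//B3LYP-D3(BJ)/def2-SVP in the gas phase. For the climb to the saddle point, the calculation gives a barrier that comes to 29.0 kcal/mol in free energy (low modes after Grimme, 1 M) above the minimum at the reactant end of the path at ωB97M-V/def2-TZVP//B3LYP-D3(BJ)/def2-SVP in the gas phase. The blind forecast of 28.0 kcal/mol for the barrier in free energy (low modes after Grimme, 1 M) above the minimum at the reactant end of the path at ωB97M-V/def2-TZVP//B3LYP-D3(BJ)/def2-SVP in the gas phase proved 1.0 kcal/mol too low, which counts as a hit.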